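The bonds to be made in `CC(C)(C)[CH:4]=[N+:1]=[N-:8].CC(=O)[C:6]#[CH:9]>>CC(=O)[C:6]1=[CH:9][N:8]=[N:1][C@H:4]1C(C)(C)C` are C4-C6 and N8-C9, and neither is present on the left. The step drawn here, read from left to right, is a 1,3-dipolar cycloaddition of a diazo compound to an alkyne. The left side holds two molecules. One is the diazo compound `CC(C)(C)[CH:4]=[N+:1]=[N-:8]`, a chain of three atoms, C4, N1 and N8, with N1 in the middle carrying the formal positive charge and the terminal N8 the formal negative charge. C4 carries one hydrogen and a tert-butyl group. The other is the alkyne `[CH:9]#[C:6]C(C)=O`, whose triple bond joins C6 and C9: C6 bears an acetyl group, and C9 is the terminal carbon with its one hydrogen. On the right stands one neutral molecule, `CC(=O)[C:6]1=[CH:9][N:8]=[N:1][C@H:4]1C(C)(C)C`, in which the two new bonds close a five-membered ring of C4, C6, C9, N8 and N1. No bond is lost outright: C4-N1 drops to a single bond, and C6-C9, triple on the left, is a double bond on the right. C4 has four different substituents on the right, hydrogen, the tert-butyl group, N1 and C6, and the product is drawn as one of its two mirror forms. Both levels are run on one set of geometries, from B3LYP-D3(BJ)/def2-SVP; reaction energies are differences between the separate, relaxed molecules of the two sides; the comparison is of electronic energies in the gas phase. At B3LYP/def2-SVP this step's reaction energy is -51.1 kcal/mol; at B3LYP-D3(BJ)/def2-SVP it is -59.7 kcal/mol; the shift is -8.6 kcal/mol. In this class, with 479 steps counted, the shift has a median of -7.3 kcal/mol, eight of ten from -9.5 kcal/mol to -5.5 kcal/mol; this step is among those counted and lies inside that span. As to a further step of the class, take 7.3 kcal/mol off the value at B3LYP/def2-SVP, and the result estimates its reaction energy at B3LYP-D3(BJ)/def2-SVP, usually to within 2.2 kcal/mol (how far the span above reaches from its median); it is the shift's spread that the margin measures: how near either level comes to the true value is another matter. On this step: -51.1 kcal/mol less 7.3 kcal/mol gives -58.4 kcal/mol; at B3LYP-D3(BJ)/def2-SVP the calculation gives -59.7 kcal/mol; the difference, 1.3 kcal/mol, is inside the margin.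

How often such an estimate holds was counted on some computed cases of the class; for further cases it may hold less often.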